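Which of the two new bonds in `O=[C:6]=[C:4](F)F.CC[C:5]#[C:7]C1CCC1>>CC[C:5]1=[C:7](C2CCC2)[C:6](=O)[C:4]1(F)F` has come further when the system crosses its saddle point, and how high is that crossing?

The step drawn here, read from left to right, is a [2+2] cycloaddition of a ketene with an alkyne to a cyclobutenone. Partner A is `O=[C:6]=[C:4](F)F`, which bears C4 and C6, and partner B is `CC[C:5]#[C:7]C1CCC1`, which bears C5 and C7.

The answer starts from the structures. Two bonds form, C4-C5 and C6-C7. C4 carries two fluorine atoms, and C6 is the central carbon of the ketene unit, bonded to oxygen. C5 carries an ethyl group and C7 a cyclobutyl ring. C4-C6 drops to a single bond, and C7-C5 goes from a triple bond to a double bond. The carbon-oxygen double bond on C6 stays. The product is drawn with a four-membered ring that holds a carbonyl group and a double bond.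

Three questions remain open. Which partner supplies electrons to the other? Do C4-C5 and C6-C7 grow evenly? How high is the barrier, and where does the step end?

Bond orders are Wiberg bond orders in the IAO basis and charges are IAO charges, at B3LYP-D3(BJ)/def2-SVP. On the matter of electrons, the gap from the HOMO of partner B to the LUMO of partner A at B3LYP-D3(BJ)/def2-SVP, 3.9 eV, is smaller than the gap from the HOMO of partner A to the LUMO of partner B at B3LYP-D3(BJ)/def2-SVP, 7.7 eV. As for the charge, partner B has given up 0.29 e of charge at the transition state.

Now the two new bonds. The saddle point shows 2.74 Å for C4-C5 and 1.91 Å for C6-C7 at the transition state. The finished ring has a C4-C5 distance of 1.52 Å at the product end of the path and a C6-C7 distance of 1.50 Å. In terms of bond order, the bond order of C4-C5 at the transition state, 0.07, is smaller than that of C6-C7, 0.37. C6-C7 has made 35% of its change in bond order at the transition state, and C4-C5 has made 7% of its change in bond order. At the transition state, C6-C7 is further along than C4-C5. The two old multiple bonds stand at a C4-C6 bond order of 1.48 at the transition state and a C7-C5 bond order of 2.35.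

Where on the path does this point lie? On average the two forming bonds stand at 21% of their change in bond order, and the saddle point is early.

That leaves the energy. Here the level is ωB97M-V/def2-TZVP//B3LYP-D3(BJ)/def2-SVP in the gas phase, energies are told in electronic energy and a barrier is measured from the complex of the two partners, save where something else is named. The calculation finds a 5.6 kcal/mol barrier at ωB97M-V/def2-TZVP//B3LYP-D3(BJ)/def2-SVP in the gas phase, in electronic energy, above the complex of the two partners. The step ends with a reaction energy of -70.9 kcal/mol at ωB97M-V/def2-TZVP//B3LYP-D3(BJ)/def2-SVP in the gas phase, in electronic energy, between the minima at the two ends of the path.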